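The reaction as drawn is `O(Cc1ccccc1)c1cc(ccc1)/[CH:6]=[CH:1]/C(NO)=O.[CH:3]1=[CH:8]C[CH:2]=[CH:9]1.FC(F)(c1cc(cc(C(F)(F)F)c1)NC(Nc1cc(C(F)(F)F)cc(c1)C(F)(F)F)=S)F>>[C@@H:2]12[C@H:6](c3cc(ccc3)OCc3ccccc3)[C@H:1]([C@H:8](C2)[CH:3]=[CH:9]1)C(NO)=O.S=C(Nc1cc(cc(c1)C(F)(F)F)C(F)(F)F)Nc1cc(cc(C(F)(F)F)c1)C(F)(F)F`. In the substrate, the alkene C1-C6 carries two different groups: C1 is attached to a carbonyl carbon, whose amide nitrogen bears a hydroxyl group, and C6 is attached to a benzene ring with a benzyloxy substituent in the meta position. In the cyclopentadiene, the chain C2, C9, C3, C8 has its double bonds at C2-C9 and C3-C8, and a methylene group joins C2 to C8. Apart from that methylene group, C2 and C8 each carry one hydrogen and their neighbour in the chain. The diaryl thiourea has two nitrogens on its thiocarbonyl carbon, each nitrogen bears an aryl ring with two trifluoromethyl groups, and the molecule is drawn the same on both sides of the arrow.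

Read left to right, the step is a Diels-Alder reaction of an unsaturated carbonyl compound with a thiourea beside it.

C6-C2 and C1-C8 form as new bonds. C1-C6, C2-C9 and C3-C8 each drop to a single bond, and C9-C3 becomes double. In the product, the methylene group bridges C2 and C8, and C1, C6, C2 and C8 are stereocentres. The carbonyl group and the benzene ring stay attached to C1 and C6, and the drawing shows no hydrogen moving between atoms. The energies and coordinates come from a neural network potential named OrbMol v2. The potential was trained to match ωB97M-V/def2-TZVPD. Energies and geometries both include a correction from a small network taught on related steps at the potential's target DFT level.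

The groups on C1 and C6 differ, which raises a question about the transition state: which of the two new bonds is shorter there? For the two forming bonds, C6-C2 at the saddle, 2.09 Å, is shorter than C1-C8, 2.32 Å. The product has C6-C2 measuring 1.57 Å at the path's product end and C1-C8 at 1.56 Å at the path's product end.

A second measure comes next, and GFN2-xTB yielded the Wiberg bond orders. How far has each new bond formed at the transition state, and how much double-bond character remains in the drawn double bonds? The forming bonds show a bond order of 0.37 for C6-C2 in the transition structure and a bond order of 0.25 for C1-C8. The alkene of the substrate shows a bond order of 1.40 for C1-C6. The cyclopentadiene shows a bond order of 1.43 for C2-C9 and a bond order of 1.49 for C3-C8. Between these two bonds lies a bond order of 1.40 for C9-C3.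

The energy of the step remains open. For the energies, gas-phase electronic energy is meant, counted from the minimum at the start of the path; at the reactant end the molecules lie together as one complex. How high is the saddle point? The computation finds a barrier that comes to 19.1 kcal/mol. Where does the product lie in energy? The step comes out with a -25.3 kcal/mol reaction energy, between the minima at either end, the products staying together as one complex. Only one starting conformer and arrangement of the partners was followed. Not drawn is a hydrogen bond at all three points, from a hydrogen on nitrogen of the diaryl thiourea to a carbonyl oxygen. A hydrogen bond that is not drawn joins another hydrogen on nitrogen of the diaryl thiourea to a carbonyl oxygen at the saddle point and at the end. The carbonyl group on the alkene lies under the diene (endo), and the other approach is not told here.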